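If the 4-chlorophenyl group on the peroxy acid is swapped for a 3-nitrophenyl group, what happens to the barrier of this epoxidation?

Let us begin with the drawing, which shows the 3-nitrophenyl member: `O=C1CC[CH:1]=[C:5]1Br.O=[N+]([O-])c1cccc([C:10](=[O:6])[O:7][OH:2])c1>>O=C1CC[C@@H:1]2[C@@:5]1(Br)[O:2]2.O=[N+]([O-])c1cccc([C:10]([OH:6])=[O:7])c1`. In the alkene, C1 carries a hydrogen, while C5 carries the bromine and is also bonded to the ketone carbon. On the peroxy acid, C10 carries O6 as its carbonyl oxygen and O7 as the link to O2, and O2 carries H2. Reading across the arrow, C1-O2 forms and C5-O2 forms, while O2-O7 breaks. O2-H2 breaks and H2-O6 forms. C1-C5 drops to a single bond, C10-O6 drops to a single bond, and O7-C10 rises to a double bond.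

The one change is the group on C10, and the other member uses `[O:6]=[C:10]([O:7][OH:2])c1ccc(Cl)cc1`. C10 is bonded to O6 and O7, and it stands two bonds from O2.

What would one expect from these structures? The forecaster pictured the peroxy acid as the electrophile, handing an electron-poor oxygen to the alkene. It reasoned that the departing acid fragment would carry partial negative charge as O2-O7 stretched. The forecaster argued that an electron-pulling group on the ring would stabilise that charge, and that it would make O2 more electrophilic. The forecaster judged the nitro group a much stronger puller than chlorine, even from the meta position. The forecaster thought the distance from the ring to O2 would damp the gap between the two members. It expected the 3-nitrophenyl member to have the lower barrier.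

Unless something else is named, an energy here is an electronic energy at ωB97M-V/def2-TZVP on geometries from B3LYP-D3(BJ)/def2-SVP in the gas phase, and a barrier is counted from the separated molecules. On which member comes out on top, the blind forecast that the 3-nitrophenyl member would have the lower barrier holds: the barrier in electronic energy above the separated molecules at ωB97M-V/def2-TZVP//B3LYP-D3(BJ)/def2-SVP in the gas phase for the 4-chlorophenyl member, 27.2 kcal/mol, is higher than that for the 3-nitrophenyl member, 26.1 kcal/mol. The barrier in electronic energy above the separated molecules at ωB97M-V/def2-TZVP//B3LYP-D3(BJ)/def2-SVP in the gas phase of the 3-nitrophenyl member lies 1.1 kcal/mol below that of the 4-chlorophenyl member. Concerning the size of that difference, the blind forecast of 2.0 kcal/mol for the gap by which the 3-nitrophenyl member would lie below the other, both barriers taken in electronic energy above the separated molecules at ωB97M-V/def2-TZVP//B3LYP-D3(BJ)/def2-SVP in the gas phase, came out 0.9 kcal/mol too large, which counts as a hit.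

Now look at each transition state in turn. Bond orders are Wiberg bond orders in the IAO basis and charges are IAO charges, at B3LYP-D3(BJ)/def2-SVP. The transition state is early in both members.

Start at O7, the atom bonded to C10, and ask about O2-O7. At the transition state of the 3-nitrophenyl member, O2-O7 and C1-O2 are about equally far along, and O2-O7 and C1-O2 are about equally far along at the transition state of the 4-chlorophenyl member. Set beside the bond that H2 is moving to, O2-O7 is further along than H2-O6 at the transition state of the 3-nitrophenyl member, and O2-O7 is further along than H2-O6 at the transition state of the 4-chlorophenyl member.

Then take the hydrogen itself, which travels from O2 to O6. At the transition state of the 3-nitrophenyl member, H2-O6 and O2-H2 are about equally far along, and at the transition state of the 4-chlorophenyl member, H2-O6 and O2-H2 are about equally far along.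

Next come the two bonds to the alkene carbons, C1-O2 and C5-O2. At the transition state of the 3-nitrophenyl member, C1-O2 is further along than C5-O2, and at the transition state of the 4-chlorophenyl member, C5-O2 is less advanced than C1-O2.

Across the whole set of bonds and reacting atoms, the two members are about the same in the mean share of their change in bond order that the several forming and breaking bonds have made, the charge on C1, the charge on C5, the charge on O2, the charge on H2, the charge on O7, the charge on O6 and the synchronicity, all at the transition state.

At the far end of the step, the reaction energy in electronic energy between the separate, relaxed molecules of the two sides at ωB97M-V/def2-TZVP//B3LYP-D3(BJ)/def2-SVP in the gas phase for the 4-chlorophenyl member, -46.1 kcal/mol, and that for the 3-nitrophenyl member, -46.8 kcal/mol, are about the same.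

For the two barriers once more, the barrier in electronic energy above the separated molecules at B3LYP-D3(BJ)/def2-SVP in the gas phase for the 4-chlorophenyl member, 13.8 kcal/mol, and that for the 3-nitrophenyl member, 13.0 kcal/mol, are about the same.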